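The bond to be made in `CC[C:9]#[N+:2][N-:6]/[CH:5]=[CH:7]/C>>CC[C:9]1=[N:2][N:6]=[CH:5][C@H:7]1C` is C9-C7, and bonds to be broken are absent from the drawing. As drawn, from left to right, this step is a 1,5-electrocyclisation of an N-vinyl nitrile imine.

What is the molecule on the left? It is an open chain with a formal positive charge on N2 and a formal negative charge on N6. C9 is drawn triple to N2, N6 links N2 to C5, and C5 is drawn double to C7. That double bond is drawn trans.

What is the molecule on the right? It is a five-membered ring of C9, N2, N6, C5 and C7, with no formal charges.

What becomes of the drawn bonds? C9-N2 is drawn double in the ring. N6-C5 rises to a double bond, and C5-C7 drops to a single bond.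

What sits at the two ends of the new bond? C9 carries an ethyl group. C7 carries a methyl group and one hydrogen, and the product is drawn with a defined configuration at this carbon.

The geometries come from B3LYP-D3(BJ)/def2-SVP and stay the same at both levels; all energies are electronic energies in the gas phase; a reaction energy is the difference between the reactant and the product, each at its lowest located minimum. This step's reaction energy is -36.1 kcal/mol at B3LYP-D3(BJ)/def2-SVP and -48.6 kcal/mol at ωB97M-V/def2-TZVP, a shift of -12.5 kcal/mol. Among the 153 steps counted for this class, the same change of level shifts the reaction energy by -11.4 kcal/mol in the median, by -12.7 kcal/mol to -10.4 kcal/mol in eight of ten; this step is among those counted and lies inside that span. With a further step of this class in hand, the estimate of the reaction energy at ωB97M-V/def2-TZVP is the value at B3LYP-D3(BJ)/def2-SVP less 11.4 kcal/mol; 1.3 kcal/mol is the margin, as far as that span reaches from the median; that margin is on the change of level alone. For this step the rule yields -36.1 kcal/mol less 11.4 kcal/mol, that is -47.5 kcal/mol, where ωB97M-V/def2-TZVP gives -48.6 kcal/mol, a gap of 1.1 kcal/mol, inside the margin; if the 11.4 kcal/mol is left out, the gap comes to 12.5 kcal/mol.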